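Student: How far along its path does the saddle point of this pyrone and alkyne step lie, and does the step go with others of its kind?

Tutor: Begin with what sits on and beside the reacting atoms, reading the reaction as drawn: `O=c1o[cH:1][cH:5][cH:6][c:8]1Cl.c1csc([C:4]#[CH:3])c1>>O=C1O[C@H:1]2[CH:5]=[CH:6][C@:8]1(Cl)[CH:3]=[C:4]2c1cccs1`.

The pyrone, `O=c1o[cH:1][cH:5][cH:6][c:8]1Cl`, is a six-membered ring that holds one ring oxygen and a carbonyl group. Its reacting atoms are C1 and C8, the two ends of the chain C1, C5, C6, C8. C1 carries a hydrogen atom and is bonded directly to the ring oxygen. C8 carries a chlorine atom and is bonded directly to the carbonyl carbon. Between them stand C5 and C6, each with one hydrogen atom.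

The alkyne, `c1csc([C:4]#[CH:3])c1`, has a triple bond between C3 and C4. C3 carries a hydrogen atom. C4 carries a thiophene ring, joined through the ring carbon next to sulfur.

As drawn, from left to right, this step is a Diels-Alder reaction of a 2-pyrone with an alkyne.

Now follow the bonds. Two bonds form: C8-C3 joins the chlorine-bearing carbon of the pyrone to the hydrogen-bearing carbon of the alkyne, and C1-C4 joins the carbon beside the ring oxygen to the carbon that bears the thiophene ring. No bond breaks as drawn. Inside the pyrone, C6-C5 rises to a double bond, while C8-C6 and C5-C1 each drop to a single bond. The triple bond C3-C4 becomes a double bond.

That leads to the product, `O=C1O[C@H:1]2[CH:5]=[CH:6][C@:8]1(Cl)[CH:3]=[C:4]2c1cccs1`. C1 and C8 are now bridgeheads, linked by three two-atom bridges: the ring oxygen with the carbonyl carbon, then C5 with C6, then C4 with C3. C1 keeps its hydrogen atom and its ring oxygen. C8 keeps its chlorine atom and its carbonyl carbon. C3 keeps its hydrogen atom, and C4 keeps its thiophene ring, so the thiophene ring now stands on a carbon of a double bond.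

Energies are electronic, at B3LYP-D3(BJ)/def2-SVP in the gas phase, counted from the complex of the two partners; how far a bond has come means the share made of its change in Wiberg bond order between the path's two ends. This step's barrier is 27.4 kcal/mol and its reaction energy -26.7 kcal/mol. The saddle point in numbers: C8-C3 2.17 Å (bond order 0.36) and C1-C4 2.24 Å (bond order 0.33). At the saddle point the two forming bonds have come 35% of their way on the mean; its class, 157 steps computed alike, has a median of 33%, with eight of ten from 31% to 35%: this step lies at the upper edge of that span, within a point of its end. Up to a reaction energy of -31.9 kcal/mol, their median, these steps make up the more downhill half, with saddle points at a median of 32%; the other half at 34%: in this class the bonds have come less far at the saddle points of the more downhill steps; this step is of the less downhill half. Its class beside two others computed alike, in the order of their median reaction energies; each gives that median and the median of how far the bonds have come at the saddle points: an oxidation of a sulfide or thiophene at sulfur by a peracid, 78 steps: -41.9 kcal/mol, 26%; this step's class, 157 steps: -31.9 kcal/mol, 33%; a 1,3-dipolar cycloaddition of a diazo compound to a carbonyl group, 58 steps: -9.7 kcal/mol, 43%. On a next step of this step's class allow for 2 points to either side of the class's median: eight of ten or more of its steps lie within that; less far the more downhill that next step is. At the more reliable ωB97M-V/def2-TZVP the median reaction energy for the oxidation of a sulfide or thiophene at sulfur by a peracid would be about -52 kcal/mol in place of -41.9 kcal/mol.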